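In `Clc1cccc(-[c:6]2[cH:8][cH:1][c:9]([O:13][CH2:3][CH:10]=[CH2:2])[cH:5][cH:11]2)c1` the oxygen O13 sits on the ring carbon C9 and carries an allyl chain: C3 is the methylene bound to oxygen, C10 is the next carbon, and C2 is the terminal methylene, joined to C10 by a double bond. Next to C9 on the ring stands C1, which carries a hydrogen and is bonded to C8. The chlorophenyl group stands on C6, across the ring from C9.

What has to happen to these atoms? The product, `[CH2:3]=[CH:10][CH2:2][C@H:1]1[CH:8]=[C:6](c2cccc(Cl)c2)[CH:11]=[CH:5][C:9]1=[O:13]`, has a carbonyl group at C9, and C1 now carries both its hydrogen and the allyl chain, attached through C2. The former attachment point C3 has become the terminal methylene. Across the arrow, C1-C2 forms and O13-C3 breaks. C9-O13 rises to a double bond, C3-C10 rises to a double bond and C10-C2 drops to a single bond. The atoms C1, C9, O13, C3, C10 and C2 make up a six-membered ring at the transition state.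

Does that leave any fork at all? The bonds give none, as both routes start from the same reactant and reach the same product. The routes differ by the name of that ring's shape: the chair path is `Clc1cccc(-[c:6]2[cH:8][cH:1][c:9]([O:13][CH2:3][CH:10]=[CH2:2])[cH:5][cH:11]2)c1>>Clc1cccc([C:6]2=[CH:8][C@H:1]([CH2:2][CH:10]=[CH2:3])[C:9](=[O:13])[CH:5]=[CH:11]2)c1`, and the boat path is `Clc1cccc(-[c:6]2cc[c:9]([O:13][CH2:3][CH:10]=[CH2:2])[cH:1][cH:8]2)c1>>Clc1cccc([C:6]2=[CH:8][C@H:1]([CH2:2][CH:10]=[CH2:3])[C:9](=[O:13])C=C2)c1`. How long are the two changing bonds at each saddle point, and how high is each barrier?

Start with the chair path, and with the yardstick for bond change: the bond orders are of Wiberg's kind, in the IAO basis, at B3LYP-D3(BJ)/def2-SVP. The optimised saddle point on this path has 2.21 Å for C1-C2 and 2.15 Å for O13-C3 at the chair transition state. In terms of bond order, the two forming and breaking bonds have made 55% of their change in bond order on average.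

Now the boat path. Its saddle point has 2.28 Å for C1-C2 and 2.23 Å for O13-C3 at the boat transition state. Here too the bond orders give a measure of progress: the two forming and breaking bonds have made 55% of their change in bond order on average.

How high are the two saddle points? Unless something else is named, an energy here is an electronic energy at ωB97M-V/def2-TZVP on geometries from B3LYP-D3(BJ)/def2-SVP in the gas phase, and a barrier is counted from the reactant at its lowest located minimum. For this pair the calculation finds that from the boat path to the chair path the barrier in electronic energy above the reactant at its lowest located minimum at ωB97M-V/def2-TZVP//B3LYP-D3(BJ)/def2-SVP in the gas phase goes down by 4.7 kcal/mol, from 45.4 kcal/mol to 40.7 kcal/mol. With both barriers in place, the chair path is favoured over the boat path, of the paths computed. A second pair of barriers stands beside these: the barrier in electronic energy above the reactant at its lowest located minimum at B3LYP-D3(BJ)/def2-SVP in the gas phase on the boat path, 38.1 kcal/mol, is higher than that on the chair path, 34.7 kcal/mol.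

What of the end point, the one product that both paths share? The reaction energy in electronic energy between the separate, relaxed molecules of the two sides at ωB97M-V/def2-TZVP//B3LYP-D3(BJ)/def2-SVP in the gas phase on the boat path, 9.7 kcal/mol, and that on the chair path, 9.7 kcal/mol, are about the same.

Where on the path do the two saddle points stand? The transition state is central in both paths. And how do the forming bonds compare? C1-C2 at the chair transition state, 2.21 Å, is shorter than that bond at the boat transition state, 2.28 Å.

How much bond change has taken place at each saddle point? The mean share of their change in bond order that the two forming and breaking bonds have made at the boat transition state, 55%, and that at the chair transition state, 55%, are about the same.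

How evenly do the two bonds move on each path? The synchronicity at the chair transition state, 0.71, is larger than that at the boat transition state, 0.64. Which of the two has come further? At the chair transition state, C1-C2 is less advanced than O13-C3, and O13-C3 is further along than C1-C2 at the boat transition state.

That leaves the breaking bond, measured on the two saddle points side by side: O13-C3 at the chair transition state, 2.15 Å, is shorter than that bond at the boat transition state, 2.23 Å.

Does the O13-C3 distance at the transition state go along with the barrier in this pair?

In this pair the lower barrier in electronic energy above the reactant at its lowest located minimum at ωB97M-V/def2-TZVP//B3LYP-D3(BJ)/def2-SVP in the gas phase goes with the shorter O13-C3 distance at the transition state.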